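`O=[C:7]=[CH:6]F.C1CO[CH:4]=[CH:3]C1`

The bonds to be made and reduced are C6-C3, C7-C4, C6-C7 and C4-C3, in `O=[C:7]=[CH:6]F.C1CO[CH:4]=[CH:3]C1>>O=[C:7]1[C@H:6](F)[C@H:3]2CCCO[C@@H:4]12`. The step drawn here, read from left to right, is a [2+2] cycloaddition of a ketene with an alkene to a cyclobutanone.

What is the molecule on the left? It is a ketene with a fluorine on its terminal carbon. C7 carries a double bond to oxygen and a double bond to C6, and it has no further substituent. C6 carries one fluorine and one hydrogen.

What is its partner? It is a six-membered ring of five carbons and one oxygen, with a single double bond in the ring, between C3 and C4. C4 bears the ring oxygen and one hydrogen. C3 bears one hydrogen and a ring methylene group. Three methylene groups in a row link C3 to the ring oxygen.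

Which atoms join? C6-C3 forms, linking the fluorine-bearing carbon of the ketene to the alkene carbon that carries the methylene group. C7-C4 forms, linking the central carbon of the ketene to the alkene carbon that carries the ring oxygen. C6-C7 drops to a single bond, and C4-C3 drops to a single bond. The double bond from C7 to its oxygen stands in both the ketene and the product as drawn, and no bond breaks outright.

What is new in the product? A four-membered ring of C7, C6, C3 and C4 shares the bond C4-C3 with the six-membered ring. C7 is the ketone carbon of that new ring, and C6, C3 and C4 are stereocentres, each drawn with a defined configuration.

Both barriers count from the separated molecules, at B3LYP-D3(BJ)/def2-SVP in the gas phase, with geometries and harmonic frequencies of that level; in this class two molecules meet at the saddle point. Vibrations keep half a quantum each even at absolute zero: the zero-point energy; its change on the way to the saddle point goes into the barrier. A correction of +1.4 kcal/mol leads from 13.3 kcal/mol in electronic energy to 14.7 kcal/mol with zero-point energy. Four in five of 86 counted reactions of the class show a correction from +0.9 kcal/mol to +1.9 kcal/mol, median +1.4 kcal/mol. Adding 1.4 kcal/mol to the electronic barrier of each of these reactions gave the one with zero-point energy to within 0.5 kcal/mol in at least four cases in five: the margin to keep. Here: 13.3 kcal/mol plus 1.4 kcal/mol makes 14.7 kcal/mol, against 14.7 kcal/mol computed: 0.0 kcal/mol apart, inside the margin.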